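`O=[C:5]1[CH2:3][CH:6]=[CH:1][C@H:8](c2ccco2)[O:4]1>>O=[C:5]=[O:4].c1coc(/[CH:8]=[CH:1]\[CH:6]=[CH2:3])c1`

`O=[C:5]1[CH2:3][CH:6]=[CH:1][C@H:8](C2CCCC2)[O:4]1>>O=[C:5]=[O:4].C1CCC(/[CH:8]=[CH:1]\[CH:6]=[CH2:3])C1`

Taken from left to right as drawn, each of the two reactions is a retro-hetero-Diels-Alder loss of carbon dioxide from a 3,6-dihydro-2-pyranone to a diene.

The single change between the two structures is the group on C8: the 2-furyl member carries a 2-furyl group there, a five-membered ring with one oxygen atom and two carbon-carbon double bonds, and the cyclopentyl member carries a cyclopentyl group, a saturated ring of five carbon atoms. On the left-hand side of either member stands one molecule, a dihydropyranone with a six-membered ring. On the right-hand side stand two molecules: carbon dioxide and an open-chain diene with the group at one end. The bonds C3-C5 and C8-O4 are gone on the right-hand side. C5, its carbonyl oxygen and O4 make up the carbon dioxide, and O4-C5 rises to a double bond. C3, C6, C1 and C8 make up the chain of the diene: C3-C6 and C1-C8 rise to double bonds, and C6-C1 drops to a single bond. On each side the group stands directly on C8, an atom whose bonds change. On the left-hand side C8 is a stereocentre in the ring, bonded to O4 and C1; on the right-hand side it is a terminus of the diene, doubly bonded to C1.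

Which member has the lower, that is the more negative, reaction energy is said only for differences above 1.0 kcal/mol; neither the kind of energy nor the medium changes: each number is an electronic reaction energy in the gas phase; at neither level is a structure relaxed again: reactants and products stand as optimised at B3LYP-D3(BJ)/def2-SVP; right-hand side less left-hand side, taken between the separate, relaxed molecules of the two sides: that is either member's reaction energy.

The 2-furyl member has a reaction energy of -5.0 kcal/mol at B3LYP-D3(BJ)/def2-SVP, the cyclopentyl member one of 4.9 kcal/mol, so that the 2-furyl member lies 9.9 kcal/mol lower.

At ωB97M-V/def2-TZVP the reaction energy of the 2-furyl member is -1.4 kcal/mol and that of the cyclopentyl member 4.9 kcal/mol; the two differ by 6.3 kcal/mol, with the 2-furyl member the lower.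

The difference, the cyclopentyl member's reaction energy less the 2-furyl member's, is itself a reaction energy: that of a formal exchange, the cyclopentyl member's reaction run forwards and the 2-furyl member's run backwards.

On going from B3LYP-D3(BJ)/def2-SVP to ωB97M-V/def2-TZVP the reaction energy of the 2-furyl member shifts by +3.6 kcal/mol, the one of the cyclopentyl member by 0.0 kcal/mol; with its sign, the difference is +9.9 kcal/mol before and +6.3 kcal/mol after the change, 3.6 kcal/mol apart.

The count for this class covers 388 pairs built from 307 reactions: signs aside, the median is 1.3 kcal/mol for a reaction energy's shift and 0.4 kcal/mol for a difference's change, and 1.3 kcal/mol bounds the change in eight pairs out of ten; a lower member is named at B3LYP-D3(BJ)/def2-SVP in 286 pairs; at ωB97M-V/def2-TZVP that member stays lower in 255, gives way in none, and the call is too close in 31; the pairs counted for the class include this pair.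

Given a further pair from this class, take the difference at ωB97M-V/def2-TZVP to be its value at B3LYP-D3(BJ)/def2-SVP: within 1.3 kcal/mol of that value eight times out of ten; of the 286 ranked pairs the ranking survives in 255; one reaction energy alone shifts by 1.3 kcal/mol in the median, at least double the 0.4 kcal/mol of a difference; whether either level is right in itself, these counts do not say.

Carried over unchanged, this pair's difference would be off by 3.6 kcal/mol, outside the 1.3 kcal/mol allowed; at B3LYP-D3(BJ)/def2-SVP as at ωB97M-V/def2-TZVP, the lower reaction energy belongs to the 2-furyl member.

How often such an estimate holds was counted on some computed cases of the class; for further cases it may hold less often.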